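`CC(=O)OCc1ccc[c:3]([N+:8]#[C-:9])c1`

Start with what is on the page. Ring carbon C3 carries the isocyanide nitrogen N8, and N8 is triply bonded to the end carbon C9, with a formal plus on N8 and a formal minus on C9. C9 carries nothing else. The only other group on the ring is an acetoxymethyl group: the ester oxygen hangs on a methylene carbon, and that methylene stands meta to C3. Nothing sits on the two ring positions next to C3 except hydrogen.

The reaction as drawn is `CC(=O)OCc1ccc[c:3]([N+:8]#[C-:9])c1>>CC(=O)OCc1ccc[c:3]([C:9]#[N:8])c1`.

As drawn, from left to right, this step is a rearrangement of an isocyanide to a nitrile.

On paper, C3-N8 breaks and C3-C9 forms, and nothing in the ester changes.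

From these structures the forecaster pictured the aryl group migrating from nitrogen to carbon in a single move. It reasoned that the bridged transition state would have C3 partly bonded to N8 and C9 at once. The forecaster thought the ring might steady that bridged state somewhat through its pi system. It reasoned that the methylene linker would insulate the ester from the ring. The forecaster argued, mistakenly, that the meta position should keep any electronic push or pull from reaching C3; a meta position blocks direct resonance, but not inductive effects. On the forecaster's reasoning, the barrier should therefore sit close to that of the parent phenyl isocyanide. The forecaster judged nitriles considerably more stable than isocyanides. That gap should change little with this substituent, so the step should run downhill.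

How high is the climb? Unless something else is named, an energy here is an electronic energy at ωB97M-V/def2-TZVP on geometries from B3LYP-D3(BJ)/def2-SVP in the gas phase, and a barrier is counted from the reactant at its lowest located minimum. The calculation arrives at a barrier in electronic energy above the reactant at its lowest located minimum at ωB97M-V/def2-TZVP//B3LYP-D3(BJ)/def2-SVP in the gas phase that comes to 37.1 kcal/mol. The blind forecast of 38.0 kcal/mol for the barrier in electronic energy above the reactant at its lowest located minimum at ωB97M-V/def2-TZVP//B3LYP-D3(BJ)/def2-SVP in the gas phase came out 0.9 kcal/mol too high, which counts as a hit.

A chemist may see that figure quoted in several forms, so what happens as the kind of energy changes? Zero-point energy is the vibrational energy a molecule keeps even in its lowest state. With that term counted, the step carries a barrier in electronic energy with zero-point energy above the reactant at its lowest located minimum at ωB97M-V/def2-TZVP//B3LYP-D3(BJ)/def2-SVP in the gas phase that comes to 35.4 kcal/mol. Enthalpy comes next, with a barrier in enthalpy above the reactant at its lowest located minimum at ωB97M-V/def2-TZVP//B3LYP-D3(BJ)/def2-SVP in the gas phase that comes to 35.3 kcal/mol. Free energy in the harmonic treatment brings a barrier in free energy (harmonic, 1 atm) above the reactant at its lowest located minimum at ωB97M-V/def2-TZVP//B3LYP-D3(BJ)/def2-SVP in the gas phase that comes to 35.8 kcal/mol. The handling of the low modes is the next setting, and it brings a barrier in free energy (low modes after Grimme, 1 atm) above the reactant at its lowest located minimum at ωB97M-V/def2-TZVP//B3LYP-D3(BJ)/def2-SVP in the gas phase that comes to 35.7 kcal/mol. The last setting is the standard state, which leaves a barrier in free energy (harmonic, 1 M) above the reactant at its lowest located minimum at ωB97M-V/def2-TZVP//B3LYP-D3(BJ)/def2-SVP in the gas phase that comes to 35.8 kcal/mol and a barrier in free energy (low modes after Grimme, 1 M) above the reactant at its lowest located minimum at ωB97M-V/def2-TZVP//B3LYP-D3(BJ)/def2-SVP in the gas phase that comes to 35.7 kcal/mol.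

And where does the count begin? A second starting point brings a barrier in electronic energy above the minimum at the reactant end of the path at ωB97M-V/def2-TZVP//B3LYP-D3(BJ)/def2-SVP in the gas phase that comes to 37.1 kcal/mol.

That leaves the two ends of the step. The overall change comes out as a -19.8 kcal/mol reaction energy in electronic energy between the separate, relaxed molecules of the two sides at ωB97M-V/def2-TZVP//B3LYP-D3(BJ)/def2-SVP in the gas phase. The blind forecast of -22.0 kcal/mol for the reaction energy in electronic energy between the separate, relaxed molecules of the two sides at ωB97M-V/def2-TZVP//B3LYP-D3(BJ)/def2-SVP in the gas phase came out 2.2 kcal/mol too low.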